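`C[C@H]1[C@H](C(=O)N(C)C)[C@@H:1]2[C:3](=O)[O:9][C@H:6]1[CH:2]=[CH:8]2>>O=[C:3]=[O:9].C[C@H]1[C@H](C(=O)N(C)C)[CH:1]=[CH:8][CH:2]=[CH:6]1`

`COB(OC)[C@@H]1[C@@H](C)[C@H:6]2[CH:2]=[CH:8][C@@H:1]1[C:3](=O)[O:9]2>>O=[C:3]=[O:9].COB(OC)[C@@H]1[C@@H](C)[CH:6]=[CH:2][CH:8]=[CH:1]1`

The pair shown is made of two reactions of a single class: each time, from left to right as drawn, a retro-Diels-Alder loss of carbon dioxide from the bicyclic adduct of a 2-pyrone and an alkene.

Same in both: the left-hand side is one bicyclic lactone with bridgehead carbons C1 and C6, and the right-hand side is two molecules, carbon dioxide and a cyclohexadiene. Three bridges join C1 to C6: the lactone bridge through C3 and O9, the alkene bridge through C8 and C2, and a saturated bridge of two unlabelled carbons. The unlabelled carbon bonded to C6 carries a methyl group in each member.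

The bond changes are the same for both members, under the same labels. C1-C3 breaks and C6-O9 breaks. O9-C3 rises to a double bond, and C3 with its two oxygens is the carbon dioxide on the right-hand side. C1-C8 rises to a double bond, C2-C6 rises to a double bond, and C8-C2 drops to a single bond; the diene of the ring runs through C1, C8, C2 and C6.

The one changed group sits on the unlabelled carbon bonded to C1. The dimethylcarbamoyl member has its dimethylcarbamoyl group there, attached through the carbonyl carbon; the dimethoxyboryl member has its dimethoxyboryl group there, attached through boron. On the left-hand side, that group is next to C1, a bridgehead that holds C1-C3. On the right-hand side, it is next to C1 again, now an end of the diene.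

One definition serves both members: right-hand side less left-hand side, taken between the separate, relaxed molecules of the two sides; reactants and products keep the structures optimised at B3LYP-D3(BJ)/def2-SVP, at whichever level their energy is computed; gas phase and electronic energy are common to the four reaction energies; which member has the lower, that is the more negative, reaction energy is said only for differences above 1.0 kcal/mol.

At M06-2X/def2-TZVP the dimethylcarbamoyl member shows a reaction energy of -4.2 kcal/mol, the dimethoxyboryl member one of -2.6 kcal/mol, so that the dimethylcarbamoyl member lies 1.6 kcal/mol lower.

For the reaction energy at ωB97M-V/def2-TZVP the calculation returns -2.2 kcal/mol for the dimethylcarbamoyl member and -0.8 kcal/mol for the dimethoxyboryl member: a difference of 1.4 kcal/mol, and the dimethylcarbamoyl member lies lower.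

On paper, the dimethoxyboryl member's reaction forwards and the dimethylcarbamoyl member's backwards add up to an exchange, whose energy is the dimethoxyboryl member's reaction energy less the dimethylcarbamoyl member's.

The shifts from M06-2X/def2-TZVP to ωB97M-V/def2-TZVP are +2.0 kcal/mol (the dimethylcarbamoyl member) and +1.8 kcal/mol (the dimethoxyboryl member); that takes the difference from +1.6 kcal/mol to +1.4 kcal/mol: a change of 0.2 kcal/mol.

In this class, where 115 pairs of 117 reactions are counted, 0.2 kcal/mol is the median size of a difference's change, 1.5 kcal/mol that of a reaction energy's shift; in eight pairs out of ten the change is 0.4 kcal/mol or less; 62 pairs can be ranked at M06-2X/def2-TZVP, and at ωB97M-V/def2-TZVP the ranking is unchanged in 58, reversed in none and lost, as too close, in 4; this pair is one of the pairs counted for the class.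

For a pair of the class that was not counted, take the difference at ωB97M-V/def2-TZVP to be its value at M06-2X/def2-TZVP: within 0.4 kcal/mol of that value eight times out of ten; in 58 of the 62 ranked pairs the lower member stays the same; single reaction energies are shifted at least twice as much, 1.5 kcal/mol against 0.2 kcal/mol in the median; the counts compare one setting with the other and give no verdict on either level.

In this pair the difference changes by 0.2 kcal/mol, within the rule's 0.4 kcal/mol; and the dimethylcarbamoyl member keeps the lower reaction energy from M06-2X/def2-TZVP to ωB97M-V/def2-TZVP.

How often such an estimate holds was counted on some computed cases of the class; for further cases it may hold less often.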